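The reactant `CN[CH:1]1[O:3][CH:9]1N` is a three-membered ring made of C1, O3 and C9. C1 carries a methylamino group and the hydrogen H1, while C9 carries a primary amino group and a hydrogen of its own. The product `CN[C:1](=[O:3])[CH2:9]N` is open-chain, with the methylamino group still on C1 and the amino group still on C9. Written with labels, the step is `CN[CH:1]1[O:3][CH:9]1N>>CN[C:1](=[O:3])[CH2:9]N`. The drawn structures fix what must happen. The ring bond C9-O3 breaks. The bond C1-H1 breaks as well, and the bond C9-H1 forms, so H1 passes from one ring carbon to its neighbour. C1-O3 rises to a double bond. No second molecule takes part.

From the structures alone a forecaster worked out how these changes should be distributed along the path. The forecaster reasoned that the lone pair of the amino group on C9 could support positive character at that carbon as the ring bond to oxygen stretches. It would therefore expect the loosening of C9-O3 to be the opening motion. The forecaster argued that H1 would have a reason to move only once C9 had become short of electrons, and that the methylamino group on C1 would support its departure. The forecaster concluded that the path would pass through one saddle point but in two stages, a ring opening and then a shift of the hydrogen. The saddle point was expected to be central, with the ring bond mostly gone and H1 still closer to C1. For the barrier the forecaster thought that the absence of any acid would make the rearrangement demanding, and that the amino group on C9 would ease the cost of opening the ring.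

The calculated path can now be followed from the reactant end. Two conventions apply throughout. On energies, what follows is electronic energy at B3LYP-D3(BJ)/def2-SVP in the gas phase wherever nothing else is named, with each barrier counted from the minimum at the reactant end of the path. On the electronic descriptors, the bond orders are of Wiberg's kind, in the IAO basis and the charges are IAO charges.

Near the start of the stretch, the quantities to look at are the ring bond to oxygen and the position of H1 relative to the two carbons: at 1% of the stretch of the path in which the bonds change the electronic energy at B3LYP-D3(BJ)/def2-SVP in the gas phase is 4.8 kcal/mol above the minimum at the reactant end of the path, with C9-H1 at 2.24 Å (bond order 0.01), C1-H1 at 1.11 Å (0.92), C9-O3 at 1.61 Å (0.72).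

The next place of interest is the top of the profile, where the same three contacts can be read again. In the calculation, at 69% of that stretch the energy is 29.6 kcal/mol, with C9-H1 at 1.94 Å (bond order 0.09), C1-H1 at 1.19 Å (0.74), C9-O3 at 2.43 Å (0.15). This is the saddle point itself, and the reacting atoms there form a ring of four atoms. The climb to it amounts to a barrier of 29.6 kcal/mol in electronic energy above the minimum at the reactant end of the path at B3LYP-D3(BJ)/def2-SVP in the gas phase. A single-point evaluation on the same geometries yields a barrier of 32.1 kcal/mol in electronic energy above the minimum at the reactant end of the path at ωB97M-V/def2-TZVP//B3LYP-D3(BJ)/def2-SVP in the gas phase. As regards the height, the blind forecast of 33.0 kcal/mol for the barrier in electronic energy above the minimum at the reactant end of the path at B3LYP-D3(BJ)/def2-SVP in the gas phase lies 3.4 kcal/mol over the calculated value.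

Which bond moves when? For the ring bond and the new bond to hydrogen, the blind forecast that C9-O3 would change before C9-H1 along the path holds: along the path C9-O3 changes before C9-H1. The two bonds to H1 remain to be related to one another, and here along the path C1-H1 and C9-H1 change together.

How is the path as a whole partitioned? The blind forecast that the path would run in two stages does not hold: along the path the bonds change in one stage. Concerning the location of the saddle point, the forecast that the transition state would be central does not hold: judged by how far the bond changes have come, the transition state is early.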